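How far does the barrier of this silicon shift move between two kinds of calculation, and what do I allow for on a next step of the same class?

Let us take it patiently and begin with the groups on the reacting atoms in `C[Si:3](C)(C)[C:1](c1cccc(C#N)c1)=[O:6]>>C[Si:3](C)(C)[O:6][C:1]c1cccc(C#N)c1`. The carbonyl carbon C1 has three neighbours: silicon Si3, oxygen O6 and a benzene ring. The step drawn here, read from left to right, is a 1,2-shift of silicon from carbon to oxygen in an acylsilane.

Start with the silicon end. Si3 bears three methyl groups, which makes it a trimethylsilyl group, and its fourth bond goes to C1. Those three methyl groups stay on Si3 on both sides of the arrow. Now the oxygen end. O6 is a terminal atom in the reactant, joined to C1 by a double bond, and Si3 and O6 are drawn with no bond between them. Each is attached to C1, so the two atoms that must become bonded are neighbours of the same carbon.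

The third substituent on C1 is the six-membered aromatic ring. It carries a cyano group meta to C1, with one ring carbon between the carbon bonded to C1 and the carbon bearing the cyano group. Neither the ring nor the cyano group has a bond that changes. Neither structure carries a formal charge.

Three bonds are involved. The Si3-O6 bond forms. The Si3-C1 bond breaks. C1-O6 drops to a single bond. In the product, O6 bridges Si3 and C1, and C1 is a carbene carbon bearing O6 and the ring.

Gas phase, electronic energies, barriers from the reactant at its lowest located minimum; the geometries come from B3LYP-D3(BJ)/def2-SVP. The barrier of this step: 29.9 kcal/mol at M06-2X/def2-TZVP; 29.5 kcal/mol at ωB97M-V/def2-TZVP; the move, -0.4 kcal/mol. Of its class 43 steps are computed alike: for them that move has a median of -0.2 kcal/mol, and eight of ten lie between -0.5 kcal/mol and 0.0 kcal/mol: this step lies inside that span. The class's median move, -0.2 kcal/mol, is small: what counts on a next step of this class computed alike is the allowance: the barrier at M06-2X/def2-TZVP with the median added came within 0.3 kcal/mol of the barrier at ωB97M-V/def2-TZVP in eight of ten or more of these steps. For this step too the sum came within the allowance: 29.7 kcal/mol, 0.2 kcal/mol from its barrier at ωB97M-V/def2-TZVP; with nothing added the two barriers lie 0.4 kcal/mol apart; this step is itself among the 43 steps counted.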